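In `C[C@@H:6]1[CH:5]=[C:7](c2cccc([N+](=O)[O-])c2)[CH2:9][N:8]=[N:4]1>>C/[CH:6]=[CH:5]/[C:7](c1cccc([N+](=O)[O-])c1)=[CH2:9].[N:8]#[N:4]`, a methyl group and one hydrogen sit on C6, a phenyl ring with a nitro group in its meta position sits on C7, and two hydrogens sit on C9. The step drawn here, read from left to right, is a retro-Diels-Alder loss of dinitrogen from a 3,6-dihydropyridazine to a diene.

The reactant `C[C@@H:6]1[CH:5]=[C:7](c2cccc([N+](=O)[O-])c2)[CH2:9][N:8]=[N:4]1` is a six-membered ring built from C6, C5, C7, C9, N8 and N4. Its two nitrogens are neighbours, joined by the double bond N8-N4, and neither bears any substituent. N4 is bonded to C6, and N8 is bonded to C9. The ring's one carbon-carbon double bond is C5-C7. C5 lies between C6 and C7 and bears one hydrogen. C6 is the one stereocentre of the molecule as drawn, and C9 is a methylene carbon that links C7 to N8.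

Two bonds break, C6-N4 and C9-N8, and these are the two bonds that hold the nitrogen pair in the ring. No bond forms between atoms that were unbonded in the reactant. C5-C7 drops to a single bond. C6-C5 rises to a double bond, and C7-C9 rises to a double bond. N8-N4 becomes the triple bond of dinitrogen, `N#N`, which stands as a separate molecule on the right. The other product, `[CH2:9]=[C:7](/[CH:5]=[CH:6]/C)c1cccc([N+](=O)[O-])c1`, is an open-chain diene: C6 now bears the methyl group and one hydrogen and is no longer a stereocentre, C9 is a terminal methylene end, and the double bond C6-C5 is drawn trans.

The geometries come from B3LYP-D3(BJ)/def2-SVP; the barriers, electronic energies in the gas phase, count from the reactant at its lowest located minimum. This step's barrier reads 8.8 kcal/mol at B3LYP/def2-SVP and 8.7 kcal/mol at B3LYP-D3(BJ)/def2-SVP, a move by -0.1 kcal/mol. In its class, 326 steps computed alike, the same change comes to -0.2 kcal/mol in the median and to between -0.8 kcal/mol and +0.4 kcal/mol in eight of ten: this step lies inside that span. A small median move, -0.2 kcal/mol: on a next step of this class computed alike allow for 0.6 kcal/mol around the barrier at B3LYP/def2-SVP with the median added: so near the sum came to the barrier at B3LYP-D3(BJ)/def2-SVP in eight of ten or more of these steps. For this step the sum is 8.6 kcal/mol and the barrier at B3LYP-D3(BJ)/def2-SVP 8.7 kcal/mol: 0.1 kcal/mol apart, within the allowance.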